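`O=[C:8]=[CH2:1].N#C[C:5]#[CH:6]`

Study note, ketene step: on the alkyne the cyano group sits on C5 and a lone hydrogen on C6, while on the ketene C1 is a methylene end and C8 carries the oxygen: `O=[C:8]=[CH2:1].N#C[C:5]#[CH:6]>>N#C[C:5]1=[CH:6][CH2:1][C:8]1=O`. The step drawn here, read from left to right, is a [2+2] cycloaddition of a ketene with an alkyne to a cyclobutenone. The ketene `[CH2:1]=[C:8]=O` is a chain of three heavy atoms, oxygen, C8 and C1, joined by two double bonds. The alkyne `[CH:6]#[C:5]C#N` has its triple bond between C5 and C6. Two bonds form: C1-C6 joins the methylene end to the hydrogen-bearing alkyne carbon, and C8-C5 joins the ketene's carbonyl carbon to the cyano-bearing one. C1-C8 drops to a single bond. C5-C6 is triple in the alkyne and double in the product. The ring of `N#C[C:5]1=[CH:6][CH2:1][C:8]1=O` has four carbons, with C8 as its carbonyl carbon and C1 as its methylene. One level serves throughout, B3LYP-D3(BJ)/def2-SVP, and the energies are electronic; no structure was relaxed in a solvent model: each such model acts on the gas-phase geometries as they are; each barrier stands above the separated molecules. In the gas phase this step's barrier is 30.6 kcal/mol; in a conductor-like polarizable continuum model of acetonitrile it is 30.1 kcal/mol; the shift with the change of medium is -0.5 kcal/mol. Across the 80 steps counted in this class, the median of the shifts is -1.7 kcal/mol, and -3.2 kcal/mol to -0.4 kcal/mol is the span of eight in ten; this step belongs to those counted and lies within that span. With a further step of the class in view, the barrier in the gas phase less 1.7 kcal/mol serves as the estimate of the one in the conductor-like model of acetonitrile, in most cases within 1.5 kcal/mol (so far does the span reach from its median); the margin is as wide as the shift scatters in the class and says nothing of a model's accuracy; with 1.5 kcal/mol of margin on 1.7 kcal/mol, eight cases of ten share the sign of the shift, while its size runs from -3.2 kcal/mol to -0.4 kcal/mol. On the present step 30.6 kcal/mol less 1.7 kcal/mol comes out at 28.9 kcal/mol; the calculation in the conductor-like model of acetonitrile gives 30.1 kcal/mol; the gap, 1.2 kcal/mol, lies inside the margin; with nothing taken off the gap would be 0.5 kcal/mol: on this step the rule does worse than leaving the barrier as it is.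

How often such an estimate holds was counted on some computed cases of the class; for further cases it may hold less often.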